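`COC(OC)[N+:3]([B-:9](Cl)(Cl)[CH2:6][CH:4]=[CH2:7])=[CH2:1]>>COC(OC)[N:3]([B:9](Cl)Cl)[CH2:1][CH2:7][CH:4]=[CH2:6]`

`CC(C)(C)[N+:3]([B-:9](Cl)(Cl)[CH2:6][CH:4]=[CH2:7])=[CH2:1]>>CC(C)(C)[N:3]([B:9](Cl)Cl)[CH2:1][CH2:7][CH:4]=[CH2:6]`

As drawn, from left to right, either reaction is a transfer of the allyl group from boron to the imine carbon within the adduct of an allylborane with an imine, over a ring of six, giving an aminoborane.

One group separates the two structures: the substituent on N3 is a dimethoxymethyl group in the dimethoxymethyl member, a carbon bearing two methoxy groups and one hydrogen, and a tert-butyl group in the tert-butyl member, a carbon bearing three methyl groups. Every other atom is drawn alike. In each reactant N3 carries a formal positive charge and B9 a formal negative charge. N3 is double-bonded to the methylene carbon C1 and singly bonded to B9, which bears two chlorine atoms and the allyl chain C6, C4, C7. The atoms C1, N3, B9, C6, C4 and C7 make up the ring of six at the chair transition state. In the same step C7-C1 forms and C6-B9 breaks, while C7-C4 and N3-C1 each drop to a single bond and C4-C6 rises to a double bond. The changed group stands on N3, a ring atom at neither of those two forming and breaking bonds, and next to both C1 and B9, the atoms that gain and lose a bond. Each product is a neutral aminoborane, with N3 bonded to the changed group, to B9 and to the butenyl chain C1, C7, C4, C6.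

The level and the medium stay the same throughout: B3LYP-D3(BJ)/def2-SVP, in the gas phase; gaps of 1.0 kcal/mol or less are left uncalled; for either member a barrier is the height above the reactant at its lowest located minimum; one set of geometries, from B3LYP-D3(BJ)/def2-SVP, serves both kinds of energy, and the harmonic frequencies come from there too; the zero-point-corrected energy is the electronic energy plus the zero-point energy of the harmonic vibrations.

The barriers in electronic energy are 3.1 kcal/mol for the dimethoxymethyl member and 7.9 kcal/mol for the tert-butyl member: the two lie 4.8 kcal/mol apart, and the dimethoxymethyl member has the lower barrier.

In the zero-point-corrected energy the calculation gives 3.6 kcal/mol for the dimethoxymethyl member and 8.4 kcal/mol for the tert-butyl member, a gap of 4.8 kcal/mol with the dimethoxymethyl member as the lower.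

The dimethoxymethyl member's barrier moves by +0.5 kcal/mol from electronic energy to the zero-point-corrected energy, the tert-butyl member's by +0.5 kcal/mol; the gap, the tert-butyl member's barrier less the dimethoxymethyl member's, stays at +4.8 kcal/mol: unchanged to the tenth.

Taking the counted pairs of the class together, 101 pairs of 97 reactions, by size, the median move is 0.3 kcal/mol for a barrier and 0.1 kcal/mol for a gap, and eight gaps of ten move by 0.2 kcal/mol or less; 71 of the pairs have a gap that is called in electronic energy: in the zero-point-corrected energy the order is kept in 69 of these, turned round in none and too close to call in 2; this pair is among those counted.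

Turning to a further pair of the class, the estimate of the gap in the zero-point-corrected energy is the gap in electronic energy, to within 0.2 kcal/mol in eight cases of ten; a single barrier is another matter: its median move, 0.3 kcal/mol, is at least twice the gap's, 0.1 kcal/mol; these numbers are on the change of the kind of energy alone, not on how true the harmonic treatment is.

This pair's own move of the gap, 0.0 kcal/mol, lies within the 0.2 kcal/mol that covers eight cases of ten; the order of the two holds, with the dimethoxymethyl member the lower in electronic energy as in the zero-point-corrected energy.

How often such an estimate holds was counted on some computed cases of the class; for further cases it may hold less often.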